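`C/[C:9](c1c(F)c(F)c(F)c(F)c1F)=[S+:3]\[O-:8].C[C:1]#[C:5]Br>>C[C@@:9]1(c2c(F)c(F)c(F)c(F)c2F)[S:3][O:8][C:5](Br)=[C:1]1C`

`CC(C)/[C:9](C)=[S+:3]/[O-:8].C[C:1]#[C:5]Br>>CC(C)[C@@:9]1(C)[S:3][O:8][C:5](Br)=[C:1]1C`

The two reactions drawn here belong to one class: read from left to right, each is a 1,3-dipolar cycloaddition of a sulfine (a thiocarbonyl oxide) to an alkyne.

Same in the pentafluorophenyl member and the isopropyl member: the alkyne partner and the three-atom unit C9, S3, O8 of the sulfine. The alkyne is a propyne with bromine on one end: C5 carries the bromine, C1 carries a methyl group, and C1-C5 is the triple bond. In the sulfine, C9 is double-bonded to S3, which is drawn with a positive charge. O8, single-bonded to S3, is drawn with a negative charge. C9 carries a methyl group in both members.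

Bond changes, identical for both: C9-C1 forms and O8-C5 forms. Nothing breaks outright. C1-C5 drops to a double bond, and C9-S3 drops to a single bond. So the carbon end of the sulfine bonds to the methyl-bearing alkyne carbon, and the oxygen end bonds to the bromine-bearing one.

The changed group is the second substituent on C9: a pentafluorophenyl ring, attached through a ring carbon, in the pentafluorophenyl member; an isopropyl group, attached through its central carbon, in the isopropyl member. It sits directly on a reacting atom: C9, one end of the new bond C9-C1.

Each product is a neutral five-membered ring running C9, S3, O8, C5, C1. C5 keeps its bromine and C1 its methyl group. C9 ends up with four single bonds: to S3, C1, the methyl group and the changed group.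

The level and the medium stay the same throughout: B3LYP-D3(BJ)/def2-SVP, in the gas phase; either member's barrier starts from the separated molecules; one set of geometries, from B3LYP-D3(BJ)/def2-SVP, serves both kinds of energy, and the harmonic frequencies come from there too; at 1.0 kcal/mol or less a gap counts as too close to call; for the free energies every molecule counts as an ideal gas at 1 atm and 298.15 K; at the saddle point the two molecules move as one: of two molecules' translation and rotation only one molecule's is left, and the free energy counts that loss where the electronic energy does not.

The pentafluorophenyl member's barrier stands at 15.7 kcal/mol and the isopropyl member's at 17.6 kcal/mol in electronic energy, a gap of 1.9 kcal/mol with the pentafluorophenyl member as the lower.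

The pentafluorophenyl member comes to a barrier of 29.8 kcal/mol in free energy, the isopropyl member to one of 31.8 kcal/mol; between the two lies a gap of 2.0 kcal/mol, the pentafluorophenyl member being the lower.

The pentafluorophenyl member's barrier moves by +14.1 kcal/mol from electronic energy to free energy, the isopropyl member's by +14.2 kcal/mol; the isopropyl member's barrier less the pentafluorophenyl member's makes a gap of +1.9 kcal/mol before the change and of +2.0 kcal/mol after, a move of 0.1 kcal/mol.

With 562 pairs of 457 reactions of this class counted, barriers move by 13.5 kcal/mol in the median, gaps by 0.4 kcal/mol, each taken without its sign; in eight of ten pairs the gap moves by 0.7 kcal/mol at most; among the 276 pairs with a called gap in electronic energy the order is the same in free energy for 221, the other way round for none and too close to call for 55; the count takes in this pair too.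

If a further pair of this class is in question, the gap in free energy is estimated as the gap in electronic energy, plus or minus 0.7 kcal/mol in eight cases of ten; a single barrier is another matter: its median move, 13.5 kcal/mol, is at least twice the gap's, 0.4 kcal/mol; the 0.7 kcal/mol comes from the spread of the gaps' moves and says nothing of the error of the harmonic treatment.

The gap of this pair moves by 0.1 kcal/mol, which lies within the 0.7 kcal/mol that covers eight cases of ten; the pentafluorophenyl member has the lower barrier in electronic energy and in free energy alike: the order holds.

How often such an estimate holds was counted on some computed cases of the class; for further cases it may hold less often.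

A basis as small as def2-SVP describes oxidised sulfur poorly. Outside that comparison, on the same geometries, the more reliable ωB97M-V/def2-TZVP gives electronic barriers of 25.9 kcal/mol for the pentafluorophenyl member and 27.3 kcal/mol for the isopropyl member.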